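`CC[O:3][C:9](=O)O.[O:6]=[NH:4]`

Study notes, one step. Bonds to make: N4-O3 and C9-O6. Bond to break: C9-O3. N4-O6 drops to a single bond. The reaction as drawn: `CC[O:3][C:9](=O)O.[O:6]=[NH:4]>>CC[O:3][NH:4][O:6][C:9](=O)O`.

Read the left side. In `CC[O:3][C:9](=O)O` an ethyl group is bonded to O3, and O3 is bonded to C9, which also carries a carbonyl oxygen and a hydroxyl group. In the partner, `[NH:4]=[O:6]`, N4 carries one hydrogen and a double bond to O6. Now the right side. In `CC[O:3][NH:4][O:6][C:9](=O)O` the chain runs from the ethyl group through O3 to N4, on to O6, and then to C9, and C9 keeps its carbonyl oxygen and its hydroxyl group. So, as drawn, the unit of N4 and O6 has gone in between O3 and C9. No bond of the ethyl group or of the hydroxyl group changes. The reacting atoms are N4, O3, C9 and O6, and at the transition state they form a ring of four atoms.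

Open questions for myself. Where along the stretch in which the bonds change does the transition state lie? Does N4-O3 come in together with C9-O3 going out, or one after the other? How high is the top of the path, and where does the far end stand relative to the complex?

Three pairs of atoms are the ones to follow: N4 with O3, C9 with O6, C9 with O3. Each pair gets a distance and a bond order. The bond orders are of Wiberg's kind, in the IAO basis. Unless something else is named, an energy here is an electronic energy at B3LYP-D3(BJ)/def2-SVP in the gas phase, and a barrier is counted from the complex of the two partners.

Now the path, read from the reactant side, with all three pairs in view. At 4% of the stretch of the path in which the bonds change the electronic energy at B3LYP-D3(BJ)/def2-SVP in the gas phase is 25.7 kcal/mol above the complex of the two partners, with N4-O3 at 2.13 Å (bond order 0.09), C9-O6 at 2.21 Å (0.04), C9-O3 at 1.39 Å (0.98).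

The next thing to look for is the saddle point of the path. Where does it come? The transition state comes at 49% of the stretch of the path in which the bonds change, and judged by how far the bond changes have come, the transition state is central. What do the three pairs look like there, with the ring of four atoms in place? At 49% of the stretch of the path in which the bonds change the electronic energy at B3LYP-D3(BJ)/def2-SVP in the gas phase is 65.5 kcal/mol above the complex of the two partners, with N4-O3 at 1.77 Å (bond order 0.59), C9-O6 at 1.74 Å (0.46), C9-O3 at 1.72 Å (0.51). The point at 49% of that stretch is not the path's end: its energy stands 54.5 kcal/mol above the minimum at the product end of the path. The calculation gives a reaction energy of 11.0 kcal/mol in electronic energy between the minima at the two ends of the path at B3LYP-D3(BJ)/def2-SVP in the gas phase.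

How high is the top when read as a barrier? The saddle point comes out as a 65.5 kcal/mol barrier in electronic energy above the complex of the two partners at B3LYP-D3(BJ)/def2-SVP in the gas phase. Beside it stands a 67.9 kcal/mol barrier in electronic energy above the complex of the two partners at ωB97M-V/def2-TZVP//B3LYP-D3(BJ)/def2-SVP in the gas phase.

Now the pair at O3, the atom that changes partners from C9 to N4. Does one of these two bonds run ahead of the other? N4-O3 reaches half of its change at 45% of the stretch of the path in which the bonds change, and C9-O3 reaches half of its change at 46% of that stretch. At the transition state, N4-O3 and C9-O3 are about equally far along. As for the sequence, along the path the bonds change in one stage, and along the path N4-O3 and C9-O3 change together.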